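The bonds to make and break in `C[O:6][C:4][CH2:7]C(F)F>>C[O:6]/[CH:4]=[CH:7]/C(F)F` are these: H7-C4 forms and H7-C7 breaks. As drawn, from left to right, this step is a 1,2-shift of hydrogen in a singlet carbene. Read the left side with me. C4 is bonded to O6 of the methoxy group and to C7, and to nothing else, so you count two bonds at C4. C7 carries H7, a second hydrogen and the difluoromethyl group. Now the right side: the former H7 is bonded to C4, and C7-C4 rises to a double bond. As drawn, O6 is bonded to C4 on both sides. You can follow H7 with your finger: it moves from one carbon to its neighbour.

What lies between the two sides? A saddle point. The saddle point and the minima on both sides were optimised at B3LYP-D3(BJ)/def2-SVP, and each other level in this case is a single point on those geometries. So what do you want to ask? How high is the barrier for H7 on its way from C7 to C4? How much does that number differ from level to level? And what reaction energy does each level give? Each number you hear next carries its level with it, so listen for the name. The level is B3LYP-D3(BJ)/def2-SVP in the gas phase and the energies are given in electronic energy, unless something else is named; a barrier is counted from the reactant at its lowest located minimum.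

What does the step cost at the level of the geometries? The calculation gives a barrier in electronic energy above the reactant at its lowest located minimum at B3LYP-D3(BJ)/def2-SVP in the gas phase that comes to 22.7 kcal/mol. Next comes a barrier in electronic energy above the reactant at its lowest located minimum at B3LYP/6-31G(d)//B3LYP-D3(BJ)/def2-SVP in the gas phase that comes to 25.4 kcal/mol. And a different functional on the basis set of the geometries? Here you get a barrier in electronic energy above the reactant at its lowest located minimum at PBE0-D3(BJ)/def2-SVP//B3LYP-D3(BJ)/def2-SVP in the gas phase that comes to 20.7 kcal/mol. Which numbers remain? For the step you then read a barrier in electronic energy above the reactant at its lowest located minimum at M06-2X/def2-TZVP//B3LYP-D3(BJ)/def2-SVP in the gas phase that comes to 23.2 kcal/mol. The last functional comes in two basis sets, and the first of them brings a barrier in electronic energy above the reactant at its lowest located minimum at ωB97X-D/def2-TZVP//B3LYP-D3(BJ)/def2-SVP in the gas phase that comes to 23.6 kcal/mol. The second basis set delivers a barrier in electronic energy above the reactant at its lowest located minimum at ωB97X-D/6-311+G(d,p)//B3LYP-D3(BJ)/def2-SVP in the gas phase that comes to 24.1 kcal/mol.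

Now the reaction energies, with the levels in the same order. The series opens with a -50.8 kcal/mol reaction energy in electronic energy between the separate, relaxed molecules of the two sides at B3LYP-D3(BJ)/def2-SVP in the gas phase. Next stands a -49.5 kcal/mol reaction energy in electronic energy between the separate, relaxed molecules of the two sides at B3LYP/6-31G(d)//B3LYP-D3(BJ)/def2-SVP in the gas phase. Then you have a -52.0 kcal/mol reaction energy in electronic energy between the separate, relaxed molecules of the two sides at PBE0-D3(BJ)/def2-SVP//B3LYP-D3(BJ)/def2-SVP in the gas phase. The step also carries a -49.8 kcal/mol reaction energy in electronic energy between the separate, relaxed molecules of the two sides at M06-2X/def2-TZVP//B3LYP-D3(BJ)/def2-SVP in the gas phase. The final pair opens with a -49.2 kcal/mol reaction energy in electronic energy between the separate, relaxed molecules of the two sides at ωB97X-D/def2-TZVP//B3LYP-D3(BJ)/def2-SVP in the gas phase. It closes with a -48.9 kcal/mol reaction energy in electronic energy between the separate, relaxed molecules of the two sides at ωB97X-D/6-311+G(d,p)//B3LYP-D3(BJ)/def2-SVP in the gas phase.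

How far apart are the barriers? Set each one beside the barrier at the level of the optimisation, and keep the order you have just heard. Start here: going from B3LYP-D3(BJ)/def2-SVP to B3LYP/6-31G(d)//B3LYP-D3(BJ)/def2-SVP, in electronic energy in the gas phase, raises the barrier, counted from the reactant at its lowest located minimum, by 2.7 kcal/mol. In the next comparison, going from B3LYP-D3(BJ)/def2-SVP to PBE0-D3(BJ)/def2-SVP//B3LYP-D3(BJ)/def2-SVP, in electronic energy in the gas phase, lowers the barrier, counted from the reactant at its lowest located minimum, by 2.0 kcal/mol. For the third name in the line, going from B3LYP-D3(BJ)/def2-SVP to M06-2X/def2-TZVP//B3LYP-D3(BJ)/def2-SVP, in electronic energy in the gas phase, moves the barrier, counted from the reactant at its lowest located minimum, by 0.5 kcal/mol, which counts as about the same. With the last functional, going from B3LYP-D3(BJ)/def2-SVP to ωB97X-D/def2-TZVP//B3LYP-D3(BJ)/def2-SVP, in electronic energy in the gas phase, moves the barrier, counted from the reactant at its lowest located minimum, by 0.9 kcal/mol, which counts as about the same. Its second basis set completes the line: going from B3LYP-D3(BJ)/def2-SVP to ωB97X-D/6-311+G(d,p)//B3LYP-D3(BJ)/def2-SVP, in electronic energy in the gas phase, raises the barrier, counted from the reactant at its lowest located minimum, by 1.4 kcal/mol.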